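`FC(F)(F)[C:8]([CH:9]=[CH2:4])=[CH2:2].COC(=O)[CH:6]=[CH2:7]`

How does the barrier respond when the group on C6 of the dienophile changes from methoxycarbonyl to dimethylcarbamoyl?

Start with the drawings. The diene `[CH2:4]=[CH:9][C:8](=[CH2:2])C(F)(F)F` is the same in both members. It carries the trifluoromethyl group on C8, next to the methylene end C2, and its other end is C4. The dienophile is `[CH2:7]=[CH:6]C(=O)OC` in one member and `[CH2:7]=[CH:6]C(=O)N(C)C` in the other. Its C7 is a bare methylene end, and C6 carries the group that varies. Two bonds form, C4-C7 and C2-C6. C9-C8 rises to a double bond. C4-C9 drops to a single bond, as do C8-C2 and C7-C6. The change therefore sits directly on an atom that gains a bond. The reacting atoms form a ring of six atoms, on an exo path in both members, with the carbonyl group on C6 s-cis to the dienophile's reacting double bond.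

From the structures alone, the forecaster reasoned that the trifluoromethyl group would make the diene electron-poor. It reasoned, mistakenly, that the dienophile would then need to be as strong an acceptor as possible; as a rule, an electron-poor diene is better matched by an electron-rich dienophile. The nitrogen lone pair of the dimethylcarbamoyl group was thought to push electron density back toward the alkene. The ester oxygen would donate less, and the forecaster reasoned, from that supposed need for a strong acceptor, that the ester's double bond would stay better matched to the diene. The amide should also give up some of its donation in the transition state. The forecaster expected the methoxycarbonyl member to have the lower barrier, and it guessed a size for the gap.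

The level is ωB97M-V/def2-TZVP//B3LYP-D3(BJ)/def2-SVP in the gas phase and the energies are given in electronic energy, unless something else is named; a barrier is counted from the separated molecules. On the order of the two members, the blind forecast that the methoxycarbonyl member would have the lower barrier does not hold: the barrier in electronic energy above the separated molecules at ωB97M-V/def2-TZVP//B3LYP-D3(BJ)/def2-SVP in the gas phase for the dimethylcarbamoyl member, 13.2 kcal/mol, is lower than that for the methoxycarbonyl member, 14.9 kcal/mol. The blind forecast of 1.5 kcal/mol for the gap by which the methoxycarbonyl member would lie below the other, both barriers taken in electronic energy above the separated molecules at ωB97M-V/def2-TZVP//B3LYP-D3(BJ)/def2-SVP in the gas phase, came out 3.2 kcal/mol too large. The barrier in electronic energy above the separated molecules at ωB97M-V/def2-TZVP//B3LYP-D3(BJ)/def2-SVP in the gas phase of the methoxycarbonyl member lies 1.7 kcal/mol above that of the dimethylcarbamoyl member.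

Now look at each transition state. The varied group stands on C6. The bond to ask about is C2-C6, with C4-C7 beside it. In the optimised structures, C2-C6 at the transition state of the methoxycarbonyl member, 2.38 Å, is longer than C4-C7, 2.16 Å, and C2-C6 at the transition state of the dimethylcarbamoyl member, 2.39 Å, is longer than C4-C7, 2.15 Å.

What about the bond orders at these points? The bond orders are of Wiberg's kind, in the IAO basis, at B3LYP-D3(BJ)/def2-SVP. The two members are about the same in the C4-C7 distance, the C2-C6 distance, the mean share of their change in bond order that the two forming bonds have made and the synchronicity, all at the transition state.

How far along the path do these structures stand? The transition state is early in both members.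

And where does the step end? At the product, the reaction energy in electronic energy between the separate, relaxed molecules of the two sides at ωB97M-V/def2-TZVP//B3LYP-D3(BJ)/def2-SVP in the gas phase for the dimethylcarbamoyl member, -50.7 kcal/mol, and that for the methoxycarbonyl member, -50.2 kcal/mol, are about the same.

Finally, set one more pair of barriers beside the first: the barrier in electronic energy above the separated molecules at B3LYP-D3(BJ)/def2-SVP in the gas phase for the dimethylcarbamoyl member, 6.8 kcal/mol, is lower than that for the methoxycarbonyl member, 8.5 kcal/mol.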